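`[H]/N=[CH:6]/[CH3:3].CN(N)[N:1]=[CH2:9]`

Notes to self on a double hydrogen transfer. Bonds to be made: C9-H3 and N1-H6. Bonds to be broken: C3-H3 and C6-H6. The whole thing as drawn is `[H]/N=[CH:6]/[CH3:3].CN(N)[N:1]=[CH2:9]>>N=[C:6]=[CH2:3].CN(N)[NH:1][CH3:9]`.

Who gives and who takes, read off the structures. The molecule `[H]/N=[CH:6]/[CH3:3]` carries both hydrogens that move. H6 sits on C6, the imine carbon, and H3 is a hydrogen of the methyl group at C3. C3 and C6 are neighbours. The other molecule, `CN(N)[N:1]=[CH2:9]`, has the double bond between N1 and C9, with C9 a terminal methylene end and N1 attached to the nitrogen that bears a methyl and an amino group. H6 goes to N1 and H3 goes to C9. What is left of the giver is `N=[C:6]=[CH2:3]`, where C3-C6 rises to a double bond. The taker becomes `CN(N)[NH:1][CH3:9]`, where C9-N1 drops to a single bond. Counting round the reacting atoms, C3, H3, C9, N1, H6, C6 and back to C3, the transition state has a ring of six atoms.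

Questions to carry along the path. Do the two new bonds to hydrogen change together or one after the other? And the two that break? Where on the path does the transition state lie? How high is the barrier?

Conventions, so I need not look them up again: bond orders are Wiberg bond orders in the IAO basis and charges are IAO charges. Also, energies are given in electronic energy at B3LYP-D3(BJ)/def2-SVP in the gas phase, unless something else is named, and a barrier is counted from the complex of the two partners.

Start near the reactant end and look at how close H3 stands to C9 and H6 to N1, and at what the two old bonds to carbon still hold. In the calculation, 4% into the stretch of the path in which the bonds change, the electronic energy at B3LYP-D3(BJ)/def2-SVP in the gas phase stands at 26.3 kcal/mol above the complex of the two partners; C9-H3 is 1.92 Å long (bond order 0.05), N1-H6 is 1.72 Å long (0.08), C3-H3 is 1.09 Å long (0.92), C6-H6 is 1.11 Å long (0.86).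

Now the question of sequence for the forming pair. The calculation finds that along the path C9-H3 and N1-H6 change together. For the breaking pair, along the path C3-H3 and C6-H6 change together. As for the overall shape, the path has a single stage.

Next, the location of the top. Computed along the same coordinate, the transition state lies at 53% of the stretch of the path in which the bonds change. In terms of the bonds, judged by how far the bond changes have come, the transition state is central.

Then a point on the product side of the top. What to check there is whether H3 and H6 already sit at bonding distance from their new partners C9 and N1, and what remains between them and C3 and C6. Here 76% into the stretch of the path in which the bonds change, the electronic energy at B3LYP-D3(BJ)/def2-SVP in the gas phase stands at 51.8 kcal/mol above the complex of the two partners; C9-H3 is 1.11 Å long (bond order 0.84), N1-H6 is 1.05 Å long (0.81), C3-H3 is 1.74 Å long (0.11), C6-H6 is 1.73 Å long (0.10).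

Last, the height of the top itself. The path's own level yields a barrier in electronic energy above the complex of the two partners at B3LYP-D3(BJ)/def2-SVP in the gas phase that comes to 65.8 kcal/mol. The single point on the same geometry has a barrier in electronic energy above the complex of the two partners at ωB97M-V/def2-TZVP//B3LYP-D3(BJ)/def2-SVP in the gas phase that comes to 72.2 kcal/mol.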